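`CN(C)C(=O)C[CH2:8][C:4](=O)[N:9]=[N+:1]=[N-:2]>>CN(C)C(=O)C[CH2:8][N:9]=[C:4]=O.[N:1]#[N:2]`

`O=[C:4]([N:9]=[N+:1]=[N-:2])[CH2:8]CCc1ccccc1>>[N:2]#[N:1].O=[C:4]=[N:9][CH2:8]CCc1ccccc1`

Read from left to right, both reactions drawn here are of one class: each is a Curtius rearrangement.

The single change between the two structures stands at the end of the chain away from the azide: the dimethylcarbamoyl member carries a dimethylcarbamoyl group where the benzyl member carries a benzyl group. Note to self, the rest of the skeleton is shared. Each starting molecule is an acyl azide. C4 bears the carbonyl oxygen, the azide chain N9, N1, N2, and the methylene carbon C8. C8 is bonded to one further methylene carbon, unlabelled, and that carbon holds the changed group. That puts the group further off: it is attached to a neighbour of C8, two bonds from C8 itself. In the dimethylcarbamoyl member it is a carbonyl carbon bearing oxygen and a nitrogen with two methyl groups; in the benzyl member it is a methylene carbon bearing a phenyl ring.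

Now the bonds, the same in both members. C8-N9 forms, while C8-C4 and N9-N1 break. C4-N9 rises to a double bond. N1 and N2 leave as dinitrogen, with N1-N2 a triple bond. The other product is an isocyanate: C4 doubly bonded to oxygen and to N9, with N9 now carrying C8 and the chain.

Each structure is the one optimised in the gas phase, with the solvent model added by a single-point calculation; the numbers compared are electronic energies at B3LYP-D3(BJ)/def2-SVP; no lower barrier is named where the two lie within 1.0 kcal/mol; the two barriers have the same kind of zero: the reactant at its lowest located minimum.

The dimethylcarbamoyl member comes to a barrier of 38.7 kcal/mol in the gas phase, the benzyl member to one of 36.3 kcal/mol: the benzyl member has the lower barrier, by 2.4 kcal/mol.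

In a conductor-like polarizable continuum model of toluene the barrier is 38.4 kcal/mol for the dimethylcarbamoyl member and 35.7 kcal/mol for the benzyl member; the benzyl member's is the lower by 2.7 kcal/mol.

The barriers move by -0.3 kcal/mol for the dimethylcarbamoyl member and by -0.6 kcal/mol for the benzyl member between the gas phase and the conductor-like model of toluene; with its sign, as the benzyl member's barrier less the dimethylcarbamoyl member's, the gap reads -2.4 kcal/mol and then -2.7 kcal/mol: a move of 0.3 kcal/mol.

Over 238 counted pairs, made of 183 reactions of this class, the median size of a barrier's move is 0.8 kcal/mol, that of a gap's move 0.1 kcal/mol; 0.3 kcal/mol or less is the move of eight gaps in ten; taken over the 100 pairs whose gap is called in the gas phase: the same order in the conductor-like model of toluene in 91, the other order in none, too close to call in 9; the class's count takes in this pair too.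

If a further pair of this class is in question, the gap in the gas phase stands for the gap in the conductor-like model of toluene, give or take 0.3 kcal/mol in eight cases of ten; a single barrier is another matter: its median move, 0.8 kcal/mol, is at least twice the gap's, 0.1 kcal/mol; the 0.3 kcal/mol comes from the spread of the gaps' moves and says nothing of the error of the continuum model.

The gap of this pair moves by 0.3 kcal/mol, which lies within the 0.3 kcal/mol that covers eight cases of ten; the benzyl member has the lower barrier in the gas phase and in the conductor-like model of toluene alike: the order holds.

How often such an estimate holds was counted on some computed cases of the class; for further cases it may hold less often.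

B3LYP-D3(BJ)/def2-SVP puts the gas-phase barriers too high: on the same geometries ωB97M-V/def2-TZVP gives 30.2 kcal/mol for the dimethylcarbamoyl member and 28.0 kcal/mol for the benzyl member.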